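In `C=[CH:1][C:5](=C)/[N:6]=[CH:4]\C>>C=[CH:1]/[N+:6]([C-:5]=C)=[CH:4]/C`, the reacting carbon C1 is the inner carbon of a vinyl group, and that vinyl group stands on C5. The steps of one class all share one pattern of changing bonds between the same elements; in this step a carbon-nitrogen bond forms and a carbon-carbon bond breaks; the members are steps that start from one molecule, taken from two public data sets and computed anew. For the class it counts which bonds change and which of them share an atom, nothing else in the molecule; no member has more than 10 non-hydrogen atoms.

What else does the reactant carry? C1 bears one hydrogen. C5 bears a terminal methylene through a double bond and N6 through a single bond, so C1 and C5 are the two middle carbons of a diene. N6 has no hydrogen; its double bond runs to C4, which bears a methyl group and one hydrogen. The molecule is an open chain with a branch at C5, and it has no ring and no formal charge.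

Which bonds change? C1-N6 forms and C5-C1 breaks. The vinyl group stands on N6 in the product, the neighbour of the carbon that held it.

What is new in the product? N6 now has three carbon neighbours and a formal positive charge. C5 is bonded to N6 and its methylene alone, and it bears a formal negative charge. The two charges sit on adjacent atoms of a molecule that is neutral overall.

Both barriers are electronic energies in the gas phase, counted from the minimum at the reactant end of the path, on geometries from B3LYP-D3(BJ)/def2-SVP. This step's barrier reads 84.8 kcal/mol at B3LYP/def2-SVP and 86.0 kcal/mol at B3LYP-D3(BJ)/def2-SVP, a move by +1.2 kcal/mol. Among the 297 steps of its class computed alike the median move is -0.3 kcal/mol; between -1.0 kcal/mol and +0.4 kcal/mol lie eight of ten: this step lies over the upper end of that span. The class's median move is small, -0.3 kcal/mol, so it is the allowance that counts; the barrier at B3LYP-D3(BJ)/def2-SVP of a next step computed alike is estimated by its barrier at B3LYP/def2-SVP with the class's median added, give or take 0.7 kcal/mol: of the steps counted, eight of ten or more bear that out. Taken as it is, this step's barrier at B3LYP/def2-SVP misses the one at B3LYP-D3(BJ)/def2-SVP by 1.2 kcal/mol; with the median added the sum reads 84.5 kcal/mol and misses by 1.5 kcal/mol: outside the allowance; on this step the median added makes the miss larger, not smaller. This step belongs to the 297 steps counted.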